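The diene `CO/[CH:1]=[CH:8]/[CH:7]=[CH2:9]` carries a methoxy group on C1, has C8 and C7 as its inner carbons and ends in a methylene group at C9. In the dienophile `CO/[CH:2]=[CH:5]/[N+](=O)[O-]`, the double bond joins C2, which bears a methoxy group, to C5, which bears a nitro group. The two molecules can be joined in two ways. On the ortho paths, written for the endo case as `CO/[CH:1]=[CH:8]/[CH:7]=[CH2:9].CO/[CH:2]=[CH:5]/[N+](=O)[O-]>>CO[C@H:1]1[CH:8]=[CH:7][CH2:9][C@H:2](OC)[C@H:5]1[N+](=O)[O-]`, C9-C2 and C1-C5 form. On the meta paths, written for the endo case as `CO/[CH:1]=[CH:8]/[CH:7]=[CH2:9].CO/[CH:2]=[CH:5]/[N+](=O)[O-]>>CO[C@@H:1]1[CH:8]=[CH:7][CH2:9][C@H:5]([N+](=O)[O-])[C@H:2]1OC`, C9-C5 and C1-C2 form. Either pairing closes a ring of six carbons. C7-C8 rises to a double bond, while C8-C1, C9-C7 and C2-C5 each drops to a single bond. Each pairing also goes by two names, endo and exo, with the nitro group as the reference group. That makes four paths: endo ortho, endo meta, exo meta and exo ortho.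

From the structures, the forecaster reasoned that the nitro group would empty the dienophile's double bond and make C2 its electrophilic terminus. The methoxy group on C1 should push electron density through the diene and make C9 its most nucleophilic carbon. The forecaster argued that both meta paths would lie above both ortho paths, since pairing the two methoxy-bearing carbons would mismatch the polarization. The forecaster judged that an interaction between the nitro group and the developing ring would favour endo in both pairings. The forecaster expected that the barriers would rise from the endo ortho path through the exo ortho path and the endo meta path to the exo meta path.

Energies are given in electronic energy at ωB97M-V/def2-TZVP//B3LYP-D3(BJ)/def2-SVP in the gas phase and a barrier is counted from the separated molecules, unless something else is named. The blind forecast that the barriers would rise in the order the endo ortho path, the exo ortho path, the endo meta path and the exo meta path does not hold: in rising order of the barrier in electronic energy above the separated molecules at ωB97M-V/def2-TZVP//B3LYP-D3(BJ)/def2-SVP in the gas phase: the endo ortho path, 17.4 kcal/mol; the exo ortho path, 18.9 kcal/mol; the exo meta path, 21.1 kcal/mol; the endo meta path, 22.4 kcal/mol.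

Between the ortho paths, the barrier in electronic energy above the separated molecules at ωB97M-V/def2-TZVP//B3LYP-D3(BJ)/def2-SVP in the gas phase of the exo ortho path lies 1.5 kcal/mol above that of the endo ortho path. The endo ortho path is favoured over the exo ortho path, of the paths computed. Set against the endo meta path, the barrier in electronic energy above the separated molecules at ωB97M-V/def2-TZVP//B3LYP-D3(BJ)/def2-SVP in the gas phase of the endo ortho path lies 5.0 kcal/mol below that of the endo meta path. For the exo meta path, the barrier in electronic energy above the separated molecules at ωB97M-V/def2-TZVP//B3LYP-D3(BJ)/def2-SVP in the gas phase of the endo ortho path lies 3.7 kcal/mol below that of the exo meta path. The levels tried differ in the path they name, and the gaps above belong to the level named in them.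

What sets the four saddle points apart? In each transition state the reacting atoms form a ring of six atoms. The bond orders are of Wiberg's kind, in the IAO basis, at B3LYP-D3(BJ)/def2-SVP. The transition state is early in all four paths. C9-C2 stands at 52% of its change in bond order at the transition state of the endo ortho path, and C1-C5 stands at 17% of its change in bond order. At the transition state of the endo ortho path, C1-C5 is less advanced than C9-C2, and the two forming bonds have made 34% of their change in bond order on average at the transition state of the endo ortho path. Turning to the meta bonds, C9-C5 stands at 40% of its change in bond order at the transition state of the endo meta path, and C1-C2 stands at 36% of its change in bond order. C9-C5 and C1-C2 are about equally far along at the transition state of the endo meta path. The exo partner has the same two bonds: C9-C5 stands at 40% of its change in bond order at the transition state of the exo meta path, and C1-C2 stands at 36% of its change in bond order. At the transition state of the exo meta path, C9-C5 and C1-C2 are about equally far along. Back on the ortho bonds, C9-C2 stands at 54% of its change in bond order at the transition state of the exo ortho path, and C1-C5 stands at 13% of its change in bond order. At the transition state of the exo ortho path, C1-C5 is less advanced than C9-C2. For the balance between the two new bonds, in rising order of the synchronicity at the transition state: the exo ortho path, 0.38; the endo ortho path, 0.49; the endo meta path, 0.95, and the exo meta path, 0.95, about the same.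

The closed rings come next. On the product side stand a reaction energy on the endo ortho path of -38.7 kcal/mol in electronic energy between the separate, relaxed molecules of the two sides at ωB97M-V/def2-TZVP//B3LYP-D3(BJ)/def2-SVP in the gas phase and a reaction energy on the endo meta path of -40.2 kcal/mol in electronic energy between the separate, relaxed molecules of the two sides at ωB97M-V/def2-TZVP//B3LYP-D3(BJ)/def2-SVP in the gas phase. Beside them stand a reaction energy on the exo meta path of -39.4 kcal/mol in electronic energy between the separate, relaxed molecules of the two sides at ωB97M-V/def2-TZVP//B3LYP-D3(BJ)/def2-SVP in the gas phase and a reaction energy on the exo ortho path of -39.8 kcal/mol in electronic energy between the separate, relaxed molecules of the two sides at ωB97M-V/def2-TZVP//B3LYP-D3(BJ)/def2-SVP in the gas phase.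

The geometries themselves come with a second set of barriers. For the ortho pair, the calculation has a barrier on the endo ortho path of 10.4 kcal/mol in electronic energy above the separated molecules at B3LYP-D3(BJ)/def2-SVP in the gas phase and a barrier on the exo ortho path of 10.6 kcal/mol in electronic energy above the separated molecules at B3LYP-D3(BJ)/def2-SVP in the gas phase. The meta pair comes to a barrier on the endo meta path of 15.5 kcal/mol in electronic energy above the separated molecules at B3LYP-D3(BJ)/def2-SVP in the gas phase and a barrier on the exo meta path of 14.8 kcal/mol in electronic energy above the separated molecules at B3LYP-D3(BJ)/def2-SVP in the gas phase.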